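`C[C@H]1[C@@H](O)[C@H](O)[C@H]([C@H]([O:4][C@@H:3]2[CH2:1][CH2:6][CH2:5][CH2:2][C@H:8]2[NH:7]C([C@H]2N(C(CCCC(=O)O)=O)C[C@@H]([C@@H]2O)O)=O)O1)O`

On C3 of a cyclohexane sits O4, the glycosidic oxygen, which carries a sugar ring with a methyl group and three hydroxyl groups. On the neighbouring C8 sits N7, an amide nitrogen. Its carbonyl leads to a pyrrolidine with hydroxyl groups of its own, and the ring nitrogen of that pyrrolidine is acylated by a chain ending in a carboxylic acid. Here is the whole molecule: `C[C@H]1[C@@H](O)[C@H](O)[C@H]([C@H]([O:4][C@@H:3]2[CH2:1][CH2:6][CH2:5][CH2:2][C@H:8]2[NH:7]C([C@H]2N(C(CCCC(=O)O)=O)C[C@@H]([C@@H]2O)O)=O)O1)O`. A neural network potential named OrbMol v2 gave the energies and coordinates. Follow the ring from C3 through C1, C6, C5 and C2 to C8, and then across the C8-C3 bond back to the start. The four carbons from C1 to C2 carry hydrogens alone, while both large substituents stand on the adjacent pair C3 and C8. The step is a cyclohexane ring moving out of its chair. The drawing fixes the configuration at C3 and C8, yet it leaves the ring's shape open. How do the oxygen and the nitrogen stand on the ring at the outset? O4 on C3 is equatorial and N7 on C8 is equatorial in the starting chair. The potential approximates ωB97M-V with def2-TZVPD. What shape does the ring take once it has moved, and how deep does its pucker become along the way? From the chair the ring goes over to a twist-boat. The ring's puckering amplitude moves from 0.56 Å through 0.59 Å at the top to 0.78 Å. And how high is the pass between these shapes, with the sugar and the amide side chain both attached to the moving ring? Numbers mean gas-phase electronic energy, counted from the first minimum. The path crosses a saddle point 7.9 kcal/mol above the start. The barrier rests on a single initial conformer. The step ends 2.3 kcal/mol above its start. From the twist-boat, the top lies at 5.6 kcal/mol for the reverse step. The inverted chair lies beyond this step and was not calculated.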